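`[N-:3]=[N+:4]=[O:1].CS(=O)(=O)[C:5](C)=[CH2:2]`

How much does the barrier of this step depend on the level of theory?

Start with the ring of atoms in which the bonds change: at the saddle point the reacting atoms form a ring of five atoms, O1, N4, N3, C2 and C5, and the labels in the drawn reaction show where each one comes from: `[N-:3]=[N+:4]=[O:1].CS(=O)(=O)[C:5](C)=[CH2:2]>>CS(=O)(=O)[C@:5]1(C)[O:1][N:4]=[N:3][CH2:2]1`. Read the left side atom by atom. N3, N4 and O1 make up a chain of three atoms with N4 in the middle, and N4 bears the formal positive charge while N3 bears the formal negative charge. In the other molecule C5 and C2 are joined by a double bond. C2 is a methylene end, and C5 carries a methyl group and a methylsulfonyl group. Now go over to the right side. Two bonds form, O1-C5 and N3-C2. C5-C2 drops to a single bond, and O1-N4 drops to a single bond. C5 now carries four different groups: the methyl group, the methylsulfonyl group, O1 and C2. Every atom of the left side stands on the right.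

As drawn, from left to right, this step is a 1,3-dipolar cycloaddition of nitrous oxide to an alkene.

The saddle point and the minima on both sides were optimised at one level, B3LYP-D3(BJ)/def2-SVP. Every other level is a single point on those structures: the atoms stay where they are, and only the energy is worked out anew. That leaves three questions for you. What does going from the geometry's own level to each other level do to the barrier? How high is the barrier at each level? And what reaction energy does each level give?

Unless something else is named, an energy here is an electronic energy at B3LYP-D3(BJ)/def2-SVP in the gas phase and a barrier is counted from the separated molecules.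

Take the shifts one level at a time, beginning on the same basis set: from B3LYP-D3(BJ)/def2-SVP to B3LYP/def2-SVP//B3LYP-D3(BJ)/def2-SVP the barrier, counted from the separated molecules, rises by 5.8 kcal/mol; both barriers are in electronic energy in the gas phase. With the same functional and another basis set, from B3LYP-D3(BJ)/def2-SVP to B3LYP-D3(BJ)/def2-TZVP//B3LYP-D3(BJ)/def2-SVP the barrier, counted from the separated molecules, rises by 4.1 kcal/mol; both barriers are in electronic energy in the gas phase. Now a different functional: from B3LYP-D3(BJ)/def2-SVP to M06-2X/def2-TZVP//B3LYP-D3(BJ)/def2-SVP the barrier, counted from the separated molecules, rises by 9.0 kcal/mol; both barriers are in electronic energy in the gas phase. Another functional remains, on each of the two basis sets. On the geometry's own basis set, from B3LYP-D3(BJ)/def2-SVP to PBE0-D3(BJ)/def2-SVP//B3LYP-D3(BJ)/def2-SVP the barrier, counted from the separated molecules, moves by 0.5 kcal/mol: the two values count as about the same; both barriers are in electronic energy in the gas phase. On the other one, from B3LYP-D3(BJ)/def2-SVP to PBE0-D3(BJ)/def2-TZVP//B3LYP-D3(BJ)/def2-SVP the barrier, counted from the separated molecules, rises by 3.6 kcal/mol; both barriers are in electronic energy in the gas phase.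

Now for the barriers themselves, in the same order of levels: one set of structures, the saddle point and the minima on both sides as optimised at B3LYP-D3(BJ)/def2-SVP, gives a barrier in electronic energy above the separated molecules in the gas phase of 22.7 kcal/mol at B3LYP-D3(BJ)/def2-SVP, 28.5 kcal/mol at B3LYP/def2-SVP, 26.8 kcal/mol at B3LYP-D3(BJ)/def2-TZVP, 31.7 kcal/mol at M06-2X/def2-TZVP, 23.2 kcal/mol at PBE0-D3(BJ)/def2-SVP and 26.3 kcal/mol at PBE0-D3(BJ)/def2-TZVP.

The reaction energies come in that order too. The geometry's own level opens the series with a -10.3 kcal/mol reaction energy at B3LYP-D3(BJ)/def2-SVP in the gas phase, in electronic energy, between the separate, relaxed molecules of the two sides. Next stands a -5.2 kcal/mol reaction energy at B3LYP/def2-SVP//B3LYP-D3(BJ)/def2-SVP in the gas phase, in electronic energy, between the separate, relaxed molecules of the two sides. Then comes a -5.0 kcal/mol reaction energy at B3LYP-D3(BJ)/def2-TZVP//B3LYP-D3(BJ)/def2-SVP in the gas phase, in electronic energy, between the separate, relaxed molecules of the two sides. After it the calculation has a -10.6 kcal/mol reaction energy at M06-2X/def2-TZVP//B3LYP-D3(BJ)/def2-SVP in the gas phase, in electronic energy, between the separate, relaxed molecules of the two sides. The series closes with a -14.5 kcal/mol reaction energy at PBE0-D3(BJ)/def2-SVP//B3LYP-D3(BJ)/def2-SVP in the gas phase, in electronic energy, between the separate, relaxed molecules of the two sides and a -11.1 kcal/mol reaction energy at PBE0-D3(BJ)/def2-TZVP//B3LYP-D3(BJ)/def2-SVP in the gas phase, in electronic energy, between the separate, relaxed molecules of the two sides.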